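What sits around the atoms that must react? The reactant `CC[C@@:3]1(c2ccc([N+](=O)[O-])cc2)[CH2:8][C:2](=O)[O:5]1` holds a four-membered ring. In it, C3 carries an ethyl group and a para-nitrophenyl group and is bonded to O5 and C8. C8 is a plain methylene, and C2 is the carbonyl carbon, bonded to both C8 and O5. With labels, the step reads `CC[C@@:3]1(c2ccc([N+](=O)[O-])cc2)[CH2:8][C:2](=O)[O:5]1>>CC[C:3](c1ccc([N+](=O)[O-])cc1)=[O:5].O=[C:2]=[CH2:8]`.

The step drawn here, read from left to right, is a [2+2] cycloreversion of a beta-lactone to a ketene and a carbonyl compound.

What has to change? C8-C3 breaks and O5-C2 breaks in the same step. C3-O5 rises to a double bond, giving the ketone `CCC(=O)c1ccc([N+](=O)[O-])cc1`, and C8-C2 rises to a double bond, giving `C=C=O`.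

What would such a change cost? The forecaster reasoned that the alkyl and aryl groups would stabilise the centre developing at C3. It thought the nitro group would give that centre no great help. The forecaster argued that opening the small ring would release energy at the transition state. It also expected the conjugated aryl ketone to add stabilisation.

And what should the overall balance be? The forecaster reasoned that ketene would be a high-energy species and that the step would trade single bonds for double bonds. It expected the release of the ring to offset that penalty to a large extent. The product side should still end above the reactant.

A number needs its terms stated first: energies are given in electronic energy at ωB97M-V/def2-TZVP//B3LYP-D3(BJ)/def2-SVP in the gas phase, unless something else is named, and a barrier is counted from the reactant at its lowest located minimum.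

How high is the saddle point? The calculation finds a barrier in electronic energy above the reactant at its lowest located minimum at ωB97M-V/def2-TZVP//B3LYP-D3(BJ)/def2-SVP in the gas phase that comes to 55.7 kcal/mol. The blind forecast of 40.0 kcal/mol for the barrier in electronic energy above the reactant at its lowest located minimum at ωB97M-V/def2-TZVP//B3LYP-D3(BJ)/def2-SVP in the gas phase came out 15.7 kcal/mol too low.

Does the starting point need a second look? The path has an end of its own to count from, and that count gives a barrier in electronic energy above the minimum at the reactant end of the path at ωB97M-V/def2-TZVP//B3LYP-D3(BJ)/def2-SVP in the gas phase that comes to 55.7 kcal/mol.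

How firm is the number once the method of the energy is open to question? The same geometries can go to other levels. The barrier in electronic energy above the reactant at its lowest located minimum in the gas phase, always with the saddle point and the minima on both sides as optimised at B3LYP-D3(BJ)/def2-SVP, comes to 48.8 kcal/mol at B3LYP-D3(BJ)/def2-SVP, 49.2 kcal/mol at B3LYP/6-31G(d), 57.2 kcal/mol at M06-2X/6-31G(d), 59.2 kcal/mol at ωB97X-D/def2-SVP and 55.7 kcal/mol at ωB97M-V/def2-TZVP.

What does each level do against the one that made the geometries? First, set against B3LYP-D3(BJ)/def2-SVP, B3LYP/6-31G(d)//B3LYP-D3(BJ)/def2-SVP moves the barrier, counted from the reactant at its lowest located minimum, by 0.4 kcal/mol, which counts as about the same, both in electronic energy in the gas phase. Then, set against B3LYP-D3(BJ)/def2-SVP, M06-2X/6-31G(d)//B3LYP-D3(BJ)/def2-SVP raises the barrier, counted from the reactant at its lowest located minimum, by 8.4 kcal/mol, both in electronic energy in the gas phase. Finally, set against B3LYP-D3(BJ)/def2-SVP, ωB97X-D/def2-SVP//B3LYP-D3(BJ)/def2-SVP raises the barrier, counted from the reactant at its lowest located minimum, by 10.5 kcal/mol, both in electronic energy in the gas phase.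

Where does the step lead? The calculation assigns it a 23.0 kcal/mol reaction energy in electronic energy between the minima at the two ends of the path at B3LYP-D3(BJ)/def2-SVP in the gas phase. The same path shows a 25.4 kcal/mol reaction energy in electronic energy between the minima at the two ends of the path at ωB97M-V/def2-TZVP//B3LYP-D3(BJ)/def2-SVP in the gas phase. The step also has a 28.0 kcal/mol reaction energy in electronic energy between the separate, relaxed molecules of the two sides at ωB97M-V/def2-TZVP//B3LYP-D3(BJ)/def2-SVP in the gas phase. The blind forecast of 8.0 kcal/mol for the reaction energy in electronic energy between the separate, relaxed molecules of the two sides at ωB97M-V/def2-TZVP//B3LYP-D3(BJ)/def2-SVP in the gas phase came out 20.0 kcal/mol too low.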